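Which bonds change in `CC(C)(c1ccccc1F)[C:3]#[CH:5].Cl[B:2](Cl)[Cl:8]>>CC(C)(c1ccccc1F)/[C:3](=[CH:5]/[Cl:8])[B:2](Cl)Cl`, and what can I carry from its barrier to a next step like it?

Two bonds have to form, C3-B2 and C5-Cl8, and one has to break, B2-Cl8. The step drawn here, read from left to right, is a haloboration of an alkyne, boron and the halogen adding to one side over four centres.

Let us take the molecules one at a time. The alkyne `[CH:5]#[C:3]C(C)(C)c1ccccc1F` is terminal: C5 carries one hydrogen and is triply bonded to C3. C3 is attached to a quaternary carbon. That carbon has no hydrogen, and its four bonds go to C3, two methyl groups and a benzene ring. On the ring, the carbon next to the point of attachment carries a fluorine atom.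

The other molecule, `Cl[B:2](Cl)[Cl:8]`, is boron trichloride: B2 stands at the centre with three single-bonded chlorine atoms and no fourth substituent. The three chlorine atoms are alike as drawn, and the label Cl8 marks the one that ends up on carbon. Neither molecule carries a formal charge.

In the product `CC(C)(/[C:3](=[CH:5]/[Cl:8])[B:2](Cl)Cl)c1ccccc1F`, C3-C5 is a double bond. C3 bears the quaternary carbon and B2, which now holds two chlorine atoms; C5 bears Cl8 and its hydrogen. B2 and Cl8 stand cis across that double bond.

On geometries from B3LYP-D3(BJ)/def2-SVP throughout: electronic energies in the gas phase, with barriers from the separated molecules. At B3LYP/def2-SVP this step's barrier is 24.3 kcal/mol, at B3LYP-D3(BJ)/def2-SVP 13.1 kcal/mol: a move by -11.2 kcal/mol. Over 53 steps of the class, computed alike, that change has a median of -8.0 kcal/mol; its middle eight tenths run from -10.4 kcal/mol to -6.1 kcal/mol: this step lies under the lower end of that span. What carries over to a next step computed alike is the barrier at B3LYP/def2-SVP plus the class's median, with an allowance of 2.4 kcal/mol, as an estimate of the barrier at B3LYP-D3(BJ)/def2-SVP: of the steps counted, eight of ten or more bear that out. Left as it stands, this step's 24.3 kcal/mol at B3LYP/def2-SVP lies 11.2 kcal/mol from its barrier at B3LYP-D3(BJ)/def2-SVP; the class's median added gives a sum of 16.3 kcal/mol, 3.2 kcal/mol away: outside the allowance. This step belongs to the 53 steps counted.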